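`C[C@@H:6]([CH:2]=O)[CH2:9]O`

C6 stands at the centre of the reactant: a stereocentre bearing a methyl group, one hydrogen, the formyl carbon C2 and the carbon C9 of a hydroxymethyl group. C2 bears a doubly bonded oxygen and a hydrogen; C9 bears the hydroxyl group, H9 and a second hydrogen. The reaction as drawn is `C[C@@H:6]([CH:2]=O)[CH2:9]O>>C/[CH:6]=[CH:9]/O.O=[CH2:2]`. The steps classed with this one are steps that start from one molecule, taken from two public data sets and computed anew; they share one pattern of bonds with it: a carbon-hydrogen bond forms, a carbon-carbon bond breaks, a carbon-hydrogen bond breaks and a carbon-carbon single bond becomes a double bond. In the steps of one class the same bonds change and the same ones share an atom; the members have at most 10 non-hydrogen atoms.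

What are the three molecules? The reactant is a hydroxy aldehyde with a chain of three carbons and a methyl branch. It gives two molecules: an enol of three carbons and formaldehyde.

Where does the hydrogen go? H9 passes from C9 to C2: the C9-H9 bond breaks and the C2-H9 bond forms.

Which bond divides the skeleton? C6-C2 breaks, and this parts the formyl carbon from the other three carbons.

What do the reacting atoms make up at the saddle point? C2, C6, C9 and H9 form a ring of four atoms there.

What is new in the products? C6-C9 rises to a double bond, with the methyl group on C6 and the hydroxyl group on C9 drawn trans across it, and each of these two carbons bears one hydrogen. C2, with its oxygen, now bears the former H9 and its own hydrogen.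

Electronic energies in the gas phase, barriers from the minimum at the reactant end of the path; both levels on geometries from B3LYP-D3(BJ)/def2-SVP.

+0.2 kcal/mol: by so much this step's barrier moves from M06-2X/def2-TZVP, 69.4 kcal/mol, to ωB97M-V/def2-TZVP, 69.6 kcal/mol. The class's own record, 309 steps computed alike: a median move of +0.2 kcal/mol, eight of ten from -1.6 kcal/mol to +1.3 kcal/mol: this step lies inside that span. In the median the class hardly moves, by +0.2 kcal/mol: what matters is the allowance; for a next step computed alike expect the barrier at ωB97M-V/def2-TZVP within 1.8 kcal/mol of its barrier at M06-2X/def2-TZVP plus the class's median: it held in eight of ten or more of these steps. This step's own barriers, 69.4 kcal/mol at M06-2X/def2-TZVP and 69.6 kcal/mol at ωB97M-V/def2-TZVP, differ by 0.2 kcal/mol; the class's median added gives a sum of 69.6 kcal/mol, 0.0 kcal/mol away: within the allowance. This step is itself among the 309 steps counted.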